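How do I read this step from its two structures, and which atoms do I watch? Start with what sits at the reacting atoms in the drawing: `Clc1ccc(/[CH:8]=[CH:5]/[CH2:4][O:6][C:1](C(Cl)(Cl)Cl)=[NH:2])cc1>>Clc1ccc([C@H:8]([NH:2][C:1](C(Cl)(Cl)Cl)=[O:6])[CH:5]=[CH2:4])cc1`. The step drawn here, read from left to right, is a [3,3]-sigmatropic rearrangement of an allylic imidate to an amide (the Overman type).

On the left stands the imidate. C1 carries a trichloromethyl group, is double-bonded to N2 and is single-bonded to O6. N2 bears one hydrogen. O6 is bonded to C4, a methylene carbon, and C4 is joined to C5. C5 and C8 share a double bond, drawn trans, and each of them bears one hydrogen. C8 also carries a para-chlorophenyl ring.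

On the right stands the amide. C1 is now a carbonyl carbon, with O6 as its oxygen and N2 as its nitrogen. C8 is now a stereocentre, drawn with a defined configuration, and its four partners are N2, C5, a hydrogen and the para-chlorophenyl ring. C5 and C4 form a vinyl group, with C4 as its methylene end.

C4 and C8 are the two ends of one three-carbon chain: the left side has O6 on C4, and the right side has N2 on C8. The new bond on the product side is N2-C8, and O6-C4 is lost. Within the imidate unit, C1-O6 rises to a double bond and N2-C1 drops to a single bond. Along the chain, C4-C5 rises to a double bond and C5-C8 drops to a single bond.

Each reaction energy is taken between the reactant and the product, each at its lowest located minimum; the comparison is of electronic energies in the gas phase; both levels are run on one set of geometries, from B3LYP-D3(BJ)/def2-SVP. For this step the calculation gives a reaction energy of -15.6 kcal/mol at B3LYP-D3(BJ)/def2-SVP and of -13.9 kcal/mol at B3LYP-D3(BJ)/def2-TZVP: a shift of +1.7 kcal/mol. Within the class, over 279 counted steps, shifts run from +0.6 kcal/mol to +2.5 kcal/mol in eight cases of ten, with a median of +1.6 kcal/mol; this step, one of those counted, lies inside that span. As to a further step of the class, the estimate of the reaction energy at B3LYP-D3(BJ)/def2-TZVP is the value at B3LYP-D3(BJ)/def2-SVP plus 1.6 kcal/mol; 1.0 kcal/mol is the margin (how far that span reaches from its median); the margin is on the shift between the two levels alone, not on how accurate either level is. Worked on this step, -15.6 kcal/mol plus 1.6 kcal/mol makes -14.0 kcal/mol; at B3LYP-D3(BJ)/def2-TZVP the calculation gives -13.9 kcal/mol; the two values lie 0.1 kcal/mol apart, inside the margin.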